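Reading `CO[C:7]1=[CH:1][C:8](=O)[C@@H:2]1[Si](C)(C)C>>CO/[C:7]([CH:1]=[C:8]=O)=[CH:2]\[Si](C)(C)C`, the bond that has to break is C8-C2, and the drawing shows no new bond between atoms that were apart. It does ask for other changes along the carbon chain. C8-C1 rises to a double bond, C7-C2 rises to a double bond, and C1-C7 drops to a single bond.

The step drawn here, read from left to right, is an electrocyclic ring opening of a cyclobutenone to a vinylketene.

The reactant is a four-membered ring. C8 carries the carbonyl oxygen, C7 the methoxy group, C1 a single hydrogen, and C2 a hydrogen and the trimethylsilyl group. So the bond to be cut joins the carbonyl carbon to the carbon that bears silicon. In the product the open chain runs from C2 through C7 and C1 to C8, and the oxygen stays on C8 at the end of the ketene unit.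

That leaves several open questions. How far apart have C8 and C2 moved at the top of the climb? How far has the breaking bond come, and where do the bonds along the chain stand at that point? Do the electrons of the breaking bond go towards C2 or towards C8? And how much energy does the whole change take?

Start with the breaking bond. The calculation has C8-C2 measuring 1.58 Å at the reactant end of the path and C8-C2 measuring 2.17 Å at the transition state.

Charges are IAO charges and bond orders are Wiberg bond orders in the IAO basis, at B3LYP-D3(BJ)/def2-SVP. The optimised saddle point has C8-C2 with a bond order of 0.39 at the transition state. C8-C2 stands at 60% of its change in bond order. Along the chain, the same structure has C8-C1 with a bond order of 1.38, C7-C2 with a bond order of 1.29 and C1-C7 with a bond order of 1.28.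

Now the two ends of the breaking bond. For the silicon-bearing carbon, the charges are -0.45 e on C2 at the reactant end of the path and -0.56 e on C2 at the transition state. For the carbonyl carbon, the matching pair is 0.38 e on C8 at the reactant end of the path and 0.41 e on C8 at the transition state.

Where between reactant and product does the saddle point lie? This is a central transition state. Along the path the bonds change in one stage.

Now the energy of the step. What follows is electronic energy at ωB97M-V/def2-TZVP on geometries from B3LYP-D3(BJ)/def2-SVP in the gas phase wherever nothing else is named, with each barrier counted from the reactant at its lowest located minimum. In the calculation the climb comes out as a barrier of 26.1 kcal/mol at ωB97M-V/def2-TZVP//B3LYP-D3(BJ)/def2-SVP in the gas phase, in electronic energy, above the reactant at its lowest located minimum. The open-chain ketene then closes the step with a reaction energy of 6.7 kcal/mol at ωB97M-V/def2-TZVP//B3LYP-D3(BJ)/def2-SVP in the gas phase, in electronic energy, between the reactant and the product, each at its lowest located minimum.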